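What could the forecaster see, and what stayed hidden from it? Every number of the calculation stayed hidden. It saw the drawn reaction, `C=[CH:7][N:8](C)C.N/[CH:3]=[CH:4]\O>>C=[CH:7][C@@H:4](O)[C@@H:3](N)[N:8](C)C`, along with the bonds that change, the level and the medium. Partner A is `C=[CH:7][N:8](C)C`, which bears C7 and N8, and partner B is `N/[CH:3]=[CH:4]\O`, which bears C3 and C4. The drawing settles the connections. C7 carries N8 and a methylene end, C3 carries an amino group, C4 carries a hydroxyl group, and C3 and C4 share a double bond. In the product, C7-C4 forms, N8-C3 forms, N8-C7 breaks and C4-C3 drops to a single bond. C7, C4, C3 and N8 make up a ring of four atoms at the transition state.

The drawing leaves three things open: the height of the barrier, the lengths of the changing bonds, and the place of the transition state along the path. The forecaster reasoned that a four-centre migration of nitrogen offers no low-lying path. The forecaster thought that the nitrogen lone pair would have to stay engaged with C7 while reaching across to C3. The forecaster assumed that the amino and hydroxyl groups of partner B would soften this somewhat. The forecaster concluded that forcing two neutral partners into a four-membered ring should still cost more than those groups could repay. For the geometry, the forecaster pictured N8 held to C7 by a stretched bond and partly joined to C3. The forecaster judged that this balance should put the transition state in a central position.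

How high, then, is the climb? One convention comes ahead of any energy: unless something else is named, an energy here is an electronic energy at ωB97M-V/def2-TZVP on geometries from B3LYP-D3(BJ)/def2-SVP in the gas phase, and a barrier is counted from the complex of the two partners. Does that height hang on the method? Keeping the structures of the saddle point and of the minima on both sides as B3LYP-D3(BJ)/def2-SVP gave them, the barrier in electronic energy above the complex of the two partners in the gas phase is 59.0 kcal/mol at B3LYP-D3(BJ)/def2-SVP, 61.5 kcal/mol at M06-2X/def2-TZVP and 59.8 kcal/mol at ωB97M-V/def2-TZVP. The blind forecast of 40.0 kcal/mol for the barrier in electronic energy above the complex of the two partners at ωB97M-V/def2-TZVP//B3LYP-D3(BJ)/def2-SVP in the gas phase came out 19.8 kcal/mol too low. And what lies at the far end of the path? The calculation arrives at a reaction energy in electronic energy between the minima at the two ends of the path at ωB97M-V/def2-TZVP//B3LYP-D3(BJ)/def2-SVP in the gas phase that comes to -9.4 kcal/mol.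

What has to be known next is the geometry of the changing bonds. The new carbon-carbon bond appears in the optimised structures with C7-C4 at 1.57 Å at the transition state and C7-C4 at 1.50 Å at the product end of the path. Now take the bond that N8 already has: the path holds N8-C7 at 1.37 Å at the reactant end of the path and then N8-C7 at 1.60 Å at the transition state. The forecast of 1.90 Å for N8-C7 came out 0.30 Å too long. Now the bond that N8 acquires. The path holds N8-C3 at 1.45 Å at the product end of the path and then, read backwards, N8-C3 at 2.17 Å at the transition state. The forecast of 2.10 Å for N8-C3 came out 0.07 Å too short, which counts as a hit.

Does anything interrupt the path between its two ends? The path runs in one stage. Lengths alone leave the position of the transition state open, and a further measure is needed. By bond order is meant the Wiberg bond order in the IAO basis, by charge the IAO charge, at B3LYP-D3(BJ)/def2-SVP. Which way does charge travel between the partners? Partner B has given up 0.36 e of charge at the transition state, and partner A has taken up 0.36 e of charge at the transition state. How far has each bond come? C7-C4 has covered 87% of the way to its product bond order at the transition state, while N8-C3 has covered 34% of the way to its product bond order. N8-C7 has covered 38% of the way to its product bond order. As for the sequence, along the path C7-C4 changes before N8-C3. The three forming and breaking bonds have made 53% of their change in bond order on average at the transition state. The blind forecast that the transition state would be central holds: the saddle point is central.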